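On seeing `[nH]1c(=O)c(nn(c1=O)[C@@H]1O[C@H]([C@H](C1)O)CO)/[CH:8]=[N:4]/c1ccc(cc1)F.C1CC[N:2]([C@@H]1[C:3]([OH:11])=O)[C:1]1CCCC[CH:7]=1>>[C@H:7]1(CCCC/[C:1]1=[N+:2]1\[C@H]([C:3](=O)[O-:11])CCC1)[C@H:8]([NH:4]c1ccc(F)cc1)c1nn([C@H]2C[C@@H]([C@H](CO)O2)O)c([nH]c1=O)=O`, the forecaster thought of a single cyclic move: C7 should attack C8 while the acid hands H11 to N4.

The change drawn is an addition of a proline enamine to an imine.

In the substrate, C8 is doubly bonded to N4, and N4 carries the para-fluorophenyl ring. C8 also carries a ring with two carbonyl groups. In the cyclohexanone proline enamine, C7 is doubly bonded to C1 in the carbocycle, and C1 carries N2 of the proline ring. C3 is the acid carbon of that proline, and O11 bears H11. Across the arrow, C8-C7 forms, N4-H11 forms and H11-O11 breaks. C1-C7 drops to a single bond, N2-C1 becomes double, and C8-N4 drops to a single bond. The product carries a plus charge on N2 and a minus charge on O11.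

The forecaster reasoned that the ring on C8 should pull density away from the imine, and that the enamine nitrogen should push density into C7. It reasoned that charge separation should be costly in the gas phase, so the proton should move with the forming carbon-carbon bond. It expected a compact transition state with a short C8-C7 contact. The forecaster reasoned that N4 should be much more basic than the carboxylate in the developing adduct, and it expected H11 to be shared between oxygen and N4, with H11-O11 clearly stretched. The forecaster reasoned that the position of the acid on the imine nitrogen should help the electronic part of the barrier. It expected the ordering of the ring and the loss of soft modes to add some free energy. It thought the charge character in the gas phase should be only partly compensated.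

The origin of the coordinates and energies is a neural network potential named OrbMol v2.

Barriers count from the two partners' complex, as gas-phase free energy (Grimme's treatment of low modes, at 298 K and 1 atm).

The step as a whole comes with a reaction energy that comes to -5.3 kcal/mol between the minima at either end. The climb comes out as a barrier of 11.8 kcal/mol. The blind guess of 12.0 kcal/mol for the barrier lay 0.2 kcal/mol too high. Only one starting conformer and arrangement of the partners was followed.

Now for the bonds themselves. For what follows, the Wiberg bond orders are those of GFN2-xTB. Around C1, the saddle point has C1-C7 with a bond order of 1.47 at the saddle point and N2-C1 with a bond order of 1.30. The imine bond shows C8-N4 with a bond order of 1.45. At the acid carbon, the same picture holds O11-C3 with a bond order of 1.43.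

Next comes the new carbon-carbon bond. The product has C8-C7 measuring 1.58 Å at the product end of the path. The saddle point has C8-C7 with a bond order of 0.20 at the saddle point and a C8-C7 distance of 2.45 Å at the transition state. The forecast of 2.05 Å for C8-C7 was 0.40 Å too short.

The proton's new partner is N4. The saddle point shows N4-H11 with a bond order of 0.75 and an N4-H11 distance of 1.07 Å at the saddle, and the product shows N4-H11 measuring 1.02 Å at the path's end.

That leaves the oxygen that bears the proton in the acid. The reactant has H11-O11 at 0.99 Å in the path's first minimum. The saddle point has H11-O11 with a bond order of 0.13 at the transition state and an H11-O11 distance of 1.55 Å at the transition state. The forecast of 1.20 Å for H11-O11 lay 0.35 Å too short. The potential stands in for ωB97M-V in def2-TZVPD. The energy of the saddle point was lowered by three tenths of a kcal/mol, a correction fitted to DFT on steps of this kind. Not drawn is a hydrogen bond at all three points, from a hydroxyl hydrogen of the substrate to a carbonyl oxygen of the cyclohexanone proline enamine.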